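How high is the pass between these two molecules and the single product they make?

The step as drawn is `c1cc([C:4](c2ccncc2)=[O+:7][O-:1])ccn1.C[OH:9]>>C[O:9][C:4](c1ccncc1)(c1ccncc1)[O:7][OH:1]`. The step drawn here, read from left to right, is an addition of the O-H bond of a single water or alcohol molecule across a carbonyl oxide, computed in the gas phase. Partner A is `[O-:1][O+:7]=[C:4](c1ccncc1)c1ccncc1`, which bears O1, C4 and O7, and partner B is `C[OH:9]`, which bears H9 and O9.

What must change? In partner A, C4 carries two pyridine rings, each joined through the ring carbon opposite its nitrogen. O7 stands on C4 with a formal positive charge, and O1 stands on O7 with a formal negative charge. In partner B, O9 carries a methyl group and H9. Two bonds form, C4-O9 and O1-H9, and O9-H9 breaks. C4-O7 drops to a single bond in the same step. The product has a methoxy group on C4 and a hydrogen on the terminal oxygen of the chain.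

Which partner gives electrons to the other? The frontier orbitals speak to this: the gap from the HOMO of partner A to the LUMO of partner B at B3LYP-D3(BJ)/def2-SVP, 8.1 eV, is larger than the gap from the HOMO of partner B to the LUMO of partner A at B3LYP-D3(BJ)/def2-SVP, 3.9 eV. The charges are IAO charges and the bond orders are of Wiberg's kind, in the IAO basis, at B3LYP-D3(BJ)/def2-SVP. On that count, partner B has given up 0.06 e of charge at the transition state.

Does all this happen in a single passage, or does an intermediate stand on the way? The path runs in one stage.

What does the saddle point look like? The optimised structure has 2.05 Å for C4-O9 and 1.38 Å for O1-H9 and 1.11 Å for O9-H9 at the transition state. The migrating hydrogen starts with an O9-H9 distance of 0.98 Å at the reactant end of the path and ends with an O1-H9 distance of 0.98 Å at the product end of the path. Along the path O1-H9 and O9-H9 change together.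

How far has each bond come at that point? At the transition state, C4-O9, O1-H9 and O9-H9 are about equally far along, and the three forming and breaking bonds have made 31% of their change in bond order on average at the transition state. The carbon of the chain shows a bond order of 1.30 for C4-O7.

Where between reactant and product does this point lie? The transition state is early.

Now the height of the pass. The level here is ωB97M-V/def2-TZVP//B3LYP-D3(BJ)/def2-SVP in the gas phase and the kind of energy electronic energy, save where another is named; a barrier is measured from the complex of the two partners. The climb comes out as a 5.5 kcal/mol barrier above the complex of the two partners, in electronic energy at ωB97M-V/def2-TZVP//B3LYP-D3(BJ)/def2-SVP in the gas phase.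

Where does the step end? Beyond the pass lies the product `COC(OO)(c1ccncc1)c1ccncc1`, with a reaction energy of -36.6 kcal/mol between the minima at the two ends of the path, in electronic energy at ωB97M-V/def2-TZVP//B3LYP-D3(BJ)/def2-SVP in the gas phase.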